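What sits on the reacting atoms of `CC(=O)/[CH:6]=[N+:7](\C)[CH2-:3].CO[CH:5]=[CH2:2]>>CO[C@H:5]1[CH2:3][N:7](C)[C@H:6](C(C)=O)[CH2:2]1`? C6 carries the acetyl group and is joined to N7, which bears a methyl group and the positive charge. C3 is a bare methylene end on that same nitrogen, and it bears the negative charge. In the other molecule, C5 carries the methoxy group and C2 is a bare methylene end.

Which bonds change as drawn? Two bonds form, C6-C2 and C3-C5, and C2-C5 and C6-N7 each drop to a single bond. The product `CO[C@@H]1C[C@@H](C(C)=O)N(C)C1` is a ring of five atoms, one of them nitrogen. As drawn, from left to right, this step is a 1,3-dipolar cycloaddition of an azomethine ylide to an alkene. The transition state of this step is exo, with the carbonyl of the acetyl group s-cis to the reacting C6-N7 double bond.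

What might one expect from these structures alone? The forecaster reasoned that the acetyl group would lower the energy of the ylide and raise the barrier. It reasoned that the polarity match with the electron-rich alkene would keep the barrier in check. The forecaster argued that two pi bonds would become two sigma bonds and that the separated charges of the ylide would disappear. It concluded that energy would be released and that the lost conjugation of the acetyl group would temper the release slightly.

How high is the barrier, then? What follows is electronic energy at ωB97M-V/def2-TZVP on geometries from B3LYP-D3(BJ)/def2-SVP in the gas phase, with each barrier counted from the separated molecules, wherever nothing else is named. The calculation gives a barrier that comes to 8.7 kcal/mol in electronic energy above the separated molecules at ωB97M-V/def2-TZVP//B3LYP-D3(BJ)/def2-SVP in the gas phase. The blind forecast of 13.0 kcal/mol for the barrier in electronic energy above the separated molecules at ωB97M-V/def2-TZVP//B3LYP-D3(BJ)/def2-SVP in the gas phase came out 4.3 kcal/mol too high.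

What happens to that number as further terms join the bare electronic energy? The first term brings a barrier that comes to 9.5 kcal/mol in electronic energy with zero-point energy above the separated molecules at ωB97M-V/def2-TZVP//B3LYP-D3(BJ)/def2-SVP in the gas phase. Next stands a barrier that comes to 9.2 kcal/mol in enthalpy above the separated molecules at ωB97M-V/def2-TZVP//B3LYP-D3(BJ)/def2-SVP in the gas phase. Free energy then brings a barrier that comes to 21.6 kcal/mol in free energy (harmonic, 1 atm) above the separated molecules at ωB97M-V/def2-TZVP//B3LYP-D3(BJ)/def2-SVP in the gas phase. At B3LYP-D3(BJ)/def2-SVP in the gas phase, free energy (harmonic, 1 atm) in place of electronic energy raises the barrier, counted from the separated molecules, by 12.9 kcal/mol.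

What do the soft vibrations do to this? The treatment of low modes after Grimme gives each vibration an entropy between that of a harmonic oscillator and that of a free rotor, closer to the rotor the softer the vibration, while zero-point energy and enthalpy stay harmonic. This treatment yields a barrier that comes to 22.3 kcal/mol in free energy (low modes after Grimme, 1 atm) above the separated molecules at ωB97M-V/def2-TZVP//B3LYP-D3(BJ)/def2-SVP in the gas phase.

What remains is the standard state. The harmonic treatment now has a barrier that comes to 19.7 kcal/mol in free energy (harmonic, 1 M) above the separated molecules at ωB97M-V/def2-TZVP//B3LYP-D3(BJ)/def2-SVP in the gas phase. The treatment after Grimme has a barrier that comes to 20.4 kcal/mol in free energy (low modes after Grimme, 1 M) above the separated molecules at ωB97M-V/def2-TZVP//B3LYP-D3(BJ)/def2-SVP in the gas phase.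

Where does the step lead? The path ends with a reaction energy that comes to -39.1 kcal/mol in electronic energy between the minima at the two ends of the path at B3LYP-D3(BJ)/def2-SVP in the gas phase. The calculation also shows a reaction energy that comes to -48.8 kcal/mol in electronic energy between the minima at the two ends of the path at ωB97M-V/def2-TZVP//B3LYP-D3(BJ)/def2-SVP in the gas phase. The step has a reaction energy that comes to -55.5 kcal/mol in electronic energy between the separate, relaxed molecules of the two sides at ωB97M-V/def2-TZVP//B3LYP-D3(BJ)/def2-SVP in the gas phase. The blind forecast of -40.0 kcal/mol for the reaction energy in electronic energy between the separate, relaxed molecules of the two sides at ωB97M-V/def2-TZVP//B3LYP-D3(BJ)/def2-SVP in the gas phase came out 15.5 kcal/mol too high.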